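`COC(OC)[C@@H:9](C)[OH:1].C[CH:8]=[O:6]`

Four bonds to track. H9-C8 and H1-O6 have to form. H9-C9 and O1-H1 have to break. Here is the step as drawn: `COC(OC)[C@@H:9](C)[OH:1].C[CH:8]=[O:6]>>COC(OC)[C:9](C)=[O:1].C[CH2:8][OH:6]`.

The step drawn here, read from left to right, is an uncatalysed transfer of two hydrogens from an alcohol to a carbonyl group.

I read the left side. C9 holds O1, H9, a methyl group and the carbon with the two methoxy groups. O1 holds H1. In the partner, C8 holds O6 by a double bond, along with a methyl group and a hydrogen of its own. Now the right side. C9 has three neighbours: O1, its methyl group and the carbon with the two methoxy groups. C8 has four: O6, the former H9, its methyl group and its own hydrogen. O6 holds C8 and the former H1. So H9 has to cross from C9 to C8, and H1 has to cross from O1 to O6. Both hydrogens leave the alcohol and land on the carbonyl group. C9-O1 rises to a double bond. C8-O6 drops to a single bond. Both methoxy groups appear unchanged on each side of the drawing.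

I fix my terms now. Barriers are counted from the complex of the two partners; unless something else is named they are given in electronic energy, in the gas phase, at B3LYP-D3(BJ)/def2-SVP. Also, the bond orders are of Wiberg's kind, in the IAO basis and the charges are IAO charges.

I walk the path from the reactant end. H9 and H1 are the atoms to watch here: at 27% of the stretch of the path in which the bonds change the electronic energy at B3LYP-D3(BJ)/def2-SVP in the gas phase is 12.8 kcal/mol above the complex of the two partners, with H9-C8 at 1.71 Å (bond order 0.10), H1-O6 at 1.60 Å (0.12), H9-C9 at 1.11 Å (0.83), O1-H1 at 0.98 Å (0.75).

Where does the transition state lie? The transition state comes at 59% of the stretch of the path in which the bonds change.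

How high is that saddle point? The calculation gives a 26.8 kcal/mol barrier in electronic energy above the complex of the two partners at B3LYP-D3(BJ)/def2-SVP in the gas phase. Beside it stands a 32.5 kcal/mol barrier in electronic energy above the complex of the two partners at ωB97M-V/def2-TZVP//B3LYP-D3(BJ)/def2-SVP in the gas phase.

Do H1-O6 and H9-C8 change together or one after the other? Along the path H1-O6 and H9-C8 change together.

And how do all four bonds stand at the transition state? At the transition state, H9-C8, H1-O6, H9-C9 and O1-H1 are about equally far along.

I go on past the saddle point. H9-C9 and O1-H1 are the bonds I read next. At 74% of the stretch of the path in which the bonds change the electronic energy at B3LYP-D3(BJ)/def2-SVP in the gas phase is 18.2 kcal/mol above the complex of the two partners, with H9-C8 at 1.14 Å (bond order 0.77), H1-O6 at 1.00 Å (0.69), H9-C9 at 1.59 Å (0.16), O1-H1 at 1.45 Å (0.18).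

Even so, at 74% of that stretch the path is not yet at its end: the energy there lies 20.4 kcal/mol above the minimum at the product end of the path. The calculation finds a reaction energy in electronic energy between the minima at the two ends of the path at B3LYP-D3(BJ)/def2-SVP in the gas phase that comes to -2.2 kcal/mol.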